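How high is the barrier when a ruthenium hydride reduces a ketone on a triazole-bearing ring, and does the step run uphill or downhill? Start from the drawing, which shows a substituted cyclopentanone meeting a ruthenium amine hydride, and ending as the cyclopentanol beside a ruthenium complex that has lost both hydrogens: `Fc1ccc(-c2cn([C@@H]3CCC[C:1]3=[O:3])nn2)cc1.[RuH:4]<-1<-2<-3<-4<-56(<-[cH]7[c]1([cH]5[cH]2[c]4([cH]37)C(C)C)C)<-[NH2:6]CC[N]6S(=O)(=O)c1ccc(C)cc1>>Fc1ccc(-c2cn([C@@H]3CCC[C@H:1]3[OH:3])nn2)cc1.[Ru:4]<-1<-2<-3<-4<-56([N](CC[NH:6]6)S(=O)(c6ccc(C)cc6)=O)<-[cH]6[c]5([cH]1[cH]4[c]3(C)[cH]26)C(C)C`

Both energies and geometries were obtained with a neural network potential named OrbMol v2.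

Take the organic partner first. The ketone sits in a five-membered carbocycle, with carbonyl carbon C1 and oxygen O3. The ring carbon bonded to C1 is a stereocentre and holds a triazole through one of its nitrogens, and that triazole ring carries a fluorophenyl group. The drawing leaves that stereocentre untouched, and C1 becomes a second stereocentre in the alcohol.

Now the metal partner. At the start Ru4 holds cymene and a tosylated ethylenediamine. The arene holds the metal through all six ring carbons and carries a methyl and an isopropyl group. The diamine makes a five-membered ring with Ru4 through both nitrogens, with the tosyl group on the nitrogen other than N6. N6 is the amine nitrogen and holds H6, while Ru4 holds the hydride H4. The step is a transfer of two hydrogens, one from ruthenium and one from nitrogen, to a carbonyl group. As the drawing has it, C1-H4 and O3-H6 form, and Ru4-H4 and N6-H6 break.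

The drawing leaves some things open. Do the two partners stay as one unit at the ends of the step, or do they drift apart? Do the two hydrogens cross in one move, or does the hydride go ahead of the proton, leaving a stop on the way? How far along is each hydrogen at the top of the path?

Take these in turn. At the start and at the end the two molecules form a single complex. No bond lengths are given for the start and the end, as too few were checked.

Now the hydrogens in flight. The hydride still bridges metal and carbon at the saddle point, nearer to carbon, while the proton is on the move. Look first at the hydride. C1-H4 is 1.19 Å at the transition state, and at the transition state Ru4-H4 measures 1.98 Å. Then the proton. N6-H6 is 1.17 Å at the transition state, and at the transition state O3-H6 is 1.35 Å. Two framework distances go with these. O3-C1 is 1.33 Å at the saddle point, and at the transition state Ru4-N6 stands at 2.09 Å. Two angles complete the picture. The angle Ru4-H4-C1 measures 147° in the transition structure, and the angle N6-H6-O3 is 167° at the transition state. The path runs through to the alcohol, and it is less sure that no ion pair, with the hydride alone moved, lies on the way behind a saddle point of its own.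

Then the energies. OrbMol v2 was fitted to ωB97M-V/def2-TZVPD; a small network trained at this level on similar steps corrected the electronic energies. Zero-point energy is left out of the electronic energies, while a hydrogen moves in this step. Barriers are counted from the starting form, in gas-phase electronic energy. The step takes a 12.9 kcal/mol barrier. Only one starting conformer and arrangement of the partners was followed. The alcohol complex faces 10.7 kcal/mol for the reverse step. The second minimum sits 2.2 kcal/mol above the first. Only this step of the cycle was computed.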